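`CC(=O)[CH:9]=[N+:7]=[N-:1].CCO[C:6]1=[CH:8]CCC1`

The ring in which the bonds change, five reacting atoms at the saddle point (C9, N7, N1, C8 and C6), belongs to the step `CC(=O)[CH:9]=[N+:7]=[N-:1].CCO[C:6]1=[CH:8]CCC1>>CCO[C@@:6]12CCC[C@@H:8]1[N:1]=[N:7][C@@H:9]2C(C)=O`. As drawn, from left to right, this step is a 1,3-dipolar cycloaddition of a diazo compound to an alkene.

The structures show what has to happen. In the diazo compound, C9 carries the acetyl group and one hydrogen and is double-bonded to N7, which bears the formal positive charge; N1, at the end of the chain, bears the formal negative charge. In the alkene, C6 belongs to a five-membered carbocycle, carries the ethoxy group and is double-bonded to C8, which carries one hydrogen. Two bonds form, C9-C6 and N1-C8. C6-C8 drops to a single bond, and so does C9-N7. The product contains a new five-membered ring of C6, C8, N1, N7 and C9, which shares C6 and C8 with the original carbocycle.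

The saddle point has the s-cis shape, with the oxygen of the carbonyl group on the same side of its bond to C9 as the double bond C9-N7. This saddle point and the minima on both sides were optimised at B3LYP-D3(BJ)/def2-SVP in the gas phase, and each further level is a single point on those geometries. How high is the barrier, and how far does its number differ from level to level? What becomes of the reaction energy?

What follows is electronic energy at B3LYP-D3(BJ)/def2-SVP in the gas phase, with each barrier counted from the separated molecules, wherever nothing else is named. The next level keeps the functional and exchanges the basis set: going from B3LYP-D3(BJ)/def2-SVP to B3LYP-D3(BJ)/6-31G(d)//B3LYP-D3(BJ)/def2-SVP, in electronic energy in the gas phase, lowers the barrier, counted from the separated molecules, by 1.7 kcal/mol. A further level keeps that basis set and leaves out the dispersion term: going from B3LYP-D3(BJ)/def2-SVP to B3LYP/6-31G(d)//B3LYP-D3(BJ)/def2-SVP, in electronic energy in the gas phase, raises the barrier, counted from the separated molecules, by 9.7 kcal/mol. Returning to the basis set of the geometry, with another functional, going from B3LYP-D3(BJ)/def2-SVP to PBE0-D3(BJ)/def2-SVP//B3LYP-D3(BJ)/def2-SVP, in electronic energy in the gas phase, moves the barrier, counted from the separated molecules, by 0.1 kcal/mol: the two values count as about the same. The last level exchanges functional and basis set in one move: going from B3LYP-D3(BJ)/def2-SVP to M06-2X/6-311+G(d,p)//B3LYP-D3(BJ)/def2-SVP, in electronic energy in the gas phase, raises the barrier, counted from the separated molecules, by 4.6 kcal/mol.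

The barriers themselves stand in the same order. The starting value is an 18.1 kcal/mol barrier above the separated molecules, in electronic energy at B3LYP-D3(BJ)/def2-SVP in the gas phase. With the exchanged basis set, the calculation arrives at a 16.4 kcal/mol barrier above the separated molecules, in electronic energy at B3LYP-D3(BJ)/6-31G(d)//B3LYP-D3(BJ)/def2-SVP in the gas phase. The next entry is a 27.8 kcal/mol barrier above the separated molecules, in electronic energy at B3LYP/6-31G(d)//B3LYP-D3(BJ)/def2-SVP in the gas phase. Then comes an 18.0 kcal/mol barrier above the separated molecules, in electronic energy at PBE0-D3(BJ)/def2-SVP//B3LYP-D3(BJ)/def2-SVP in the gas phase. The sequence closes with a 22.7 kcal/mol barrier above the separated molecules, in electronic energy at M06-2X/6-311+G(d,p)//B3LYP-D3(BJ)/def2-SVP in the gas phase.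

The overall step, from the two reactants to the bicyclic product, is taken through the same levels. It starts from a reaction energy of -22.5 kcal/mol between the separate, relaxed molecules of the two sides, in electronic energy at B3LYP-D3(BJ)/def2-SVP in the gas phase. The second value is a reaction energy of -25.6 kcal/mol between the separate, relaxed molecules of the two sides, in electronic energy at B3LYP-D3(BJ)/6-31G(d)//B3LYP-D3(BJ)/def2-SVP in the gas phase. The third is a reaction energy of -14.9 kcal/mol between the separate, relaxed molecules of the two sides, in electronic energy at B3LYP/6-31G(d)//B3LYP-D3(BJ)/def2-SVP in the gas phase. Then comes a reaction energy of -29.6 kcal/mol between the separate, relaxed molecules of the two sides, in electronic energy at PBE0-D3(BJ)/def2-SVP//B3LYP-D3(BJ)/def2-SVP in the gas phase. The final value is a reaction energy of -26.9 kcal/mol between the separate, relaxed molecules of the two sides, in electronic energy at M06-2X/6-311+G(d,p)//B3LYP-D3(BJ)/def2-SVP in the gas phase.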